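`O=CC[C@:9]1([Cl:6])[N:4]=[N:8]1`

Two bonds have to be broken, C9-N4 and C9-N8, in the reaction `O=CC[C@:9]1([Cl:6])[N:4]=[N:8]1>>O=CC[C:9][Cl:6].[N:4]#[N:8]`. As drawn, from left to right, this step is a loss of dinitrogen from a diazirine to a carbene. The reactant `O=CC[C:9]1([Cl:6])[N:4]=[N:8]1` carries a three-membered ring of C9, N4 and N8, in which N4 and N8 share a double bond. C9 is the one carbon atom of that ring, and it bears Cl6 and a two-carbon side chain: a methylene group attached to C9, then an aldehyde group at the end of the chain. N4-N8 rises to a triple bond in the departing dinitrogen, `N#N`. C9 is left in `O=CC[C:9][Cl:6]` with two bonds, one to Cl6 and one to the methylene carbon. On geometries from B3LYP-D3(BJ)/def2-SVP throughout: electronic energies in the gas phase, with barriers from the reactant at its lowest located minimum. Between B3LYP-D3(BJ)/def2-SVP and ωB97M-V/def2-TZVP this step's barrier moves by +1.1 kcal/mol: from 32.9 kcal/mol to 34.0 kcal/mol. Over 57 steps of the class, computed alike, that change has a median of +1.5 kcal/mol; its middle eight tenths run from -0.2 kcal/mol to +2.7 kcal/mol: this step lies inside that span. The class's median move, +1.5 kcal/mol, is smaller than the allowance, so it is the allowance that counts; take the barrier at B3LYP-D3(BJ)/def2-SVP of a next step computed alike and add the median of its class; the barrier at ωB97M-V/def2-TZVP should lie within 1.7 kcal/mol of that: in the class itself that held for eight of ten or more of the steps. With nothing added this step's barriers at B3LYP-D3(BJ)/def2-SVP and at ωB97M-V/def2-TZVP lie 1.1 kcal/mol apart; once the median is added the distance is 0.4 kcal/mol (the sum: 34.4 kcal/mol): within the allowance. This step belongs to the 57 steps counted.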